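`CN[CH2:5][OH:1]`

Note for later: the ring of four atoms at the saddle point is C5, O1, H1 and H5, and the step as drawn is `CN[CH2:5][OH:1]>>CN[CH:5]=[O:1].[H][H]`. A class here gathers steps in which the same bonds change; in this step a hydrogen-hydrogen bond forms, a carbon-hydrogen bond breaks, a hydrogen-oxygen bond breaks and a carbon-oxygen single bond becomes a double bond; its fellow members are steps that start from one molecule, from two public data sets, recomputed here. Membership goes by the changing bonds and by which of them share an atom, not by what else the molecule bears; the largest member has 9 non-hydrogen atoms. The reactant `CN[CH2:5][OH:1]` is methylaminomethanol, one neutral open-chain molecule. A methyl group stands on its nitrogen, and that nitrogen also bears one hydrogen and a bond to C5. C5 is a methylene carbon: it carries the nitrogen, O1, H5 and one unnamed hydrogen. O1 is the hydroxyl oxygen, with H1 as its hydrogen. Beyond the reacting atoms, the only heavy atoms are that nitrogen and the methyl carbon, which is two bonds from C5. Every atom in the drawing is formally uncharged. Two bonds break, C5-H5 and O1-H1. H1-H5 forms between those two hydrogens. C5-O1 rises to a double bond. The step starts from one molecule and ends in two: `CN[CH:5]=[O:1]`, which is methylformamide, and `[H][H]`, dihydrogen. New in methylformamide is the carbonyl group: C5 now bears O1 through a double bond, the nitrogen and its one unnamed hydrogen, and O1 is bare of hydrogen. Dihydrogen holds just the new H1-H5 bond. The two barriers are taken from the minimum at the reactant end of the path; one level serves throughout, B3LYP-D3(BJ)/def2-SVP, for geometries and harmonic frequencies too; free energies are for an ideal gas at 1 atm, 298.15 K; in this class one molecule passes through the saddle point. To the electronic barrier are added the changes in zero-point energy and thermal enthalpy and the entropy term, which is minus the temperature times the change in entropy. This step's barrier: 64.4 kcal/mol in electronic energy, 57.9 kcal/mol in free energy; the correction is -6.5 kcal/mol. By itself the entropy term is -0.1 kcal/mol: on one molecule's way to the saddle point, translation and nearly all rotation stay as they were. Over 102 counted steps of the class: a median correction of -5.9 kcal/mol, -6.9 kcal/mol to -5.4 kcal/mol for four in five; this step's correction lies inside that range. A margin of 1.0 kcal/mol around the electronic barrier less 5.9 kcal/mol took in at least four in five of these steps: keep it for a further step. Applied here the rule yields 58.5 kcal/mol, the calculation 57.9 kcal/mol; that leaves 0.6 kcal/mol, which is inside the margin.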